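Read the bonds to be made and broken off the labels of this reaction: `CC(=O)/[CH:7]=[N+:9](/C)[O-:2].CC(=O)O[CH:4]=[CH2:6]>>CC(=O)O[C@@H:4]1[C@H:7](C(C)=O)[N:9](C)[O:2][CH2:6]1`. The step drawn here, read from left to right, is a 1,3-dipolar cycloaddition of a nitrone to an alkene. Which bonds must you make? C7-C4 forms, and O2-C6 forms. And which must you break? As drawn, no atom leaves its partner outright: C7-N9 drops to a single bond, and C4-C6 drops to a single bond. What is the molecule on the left? It is the nitrone: C7 carries one hydrogen and an acetyl group and is double-bonded to N9, and N9 carries a formal positive charge, a methyl group and O2, which has a formal negative charge. And its partner? That is vinyl acetate: C4 carries one hydrogen and the acetoxy group, and C6 is the methylene end. In the product, N9 and O2 carry no formal charge, and you can count a ring of five atoms: C4, C7, N9, O2 and C6. C4 and C7 are both drawn as stereocentres. The transition state of this step is exo, and s-trans at the carbonyl group on C7. Barriers are told in electronic energy, at B3LYP-D3(BJ)/def2-SVP; each barrier stands above the separated molecules; the geometries are those optimised in the gas phase, and a solvent model enters by single-point energies on them. In a conductor-like polarizable continuum model of acetonitrile this step's barrier is 11.5 kcal/mol; in the SMD (solvation model based on density) continuum model of acetonitrile it is 11.0 kcal/mol; that makes a shift of -0.5 kcal/mol. Among the steps counted for the class, 513 in all, this change of model moves the barrier by -0.6 kcal/mol in the median; -1.0 kcal/mol to -0.1 kcal/mol covers eight of ten steps; this step, itself counted, lies within that span. Where a further step of this class comes in, the estimate of the barrier in the SMD model of acetonitrile is the value in the conductor-like model of acetonitrile less 0.6 kcal/mol, plus or minus 0.5 kcal/mol (so far does the span reach from its median); what the margin covers is the shift's spread among the counted steps, not a model's error; the margin of this class is larger than half of its median shift (0.5 kcal/mol against 0.6 kcal/mol): in eight of ten counted steps the barrier shifts the same way, by -1.0 kcal/mol at one end and -0.1 kcal/mol at the other. For the step at hand, 11.5 kcal/mol less 0.6 kcal/mol gives 10.9 kcal/mol, and the calculation in the SMD model of acetonitrile has 11.0 kcal/mol, and that leaves 0.1 kcal/mol, inside the margin; without the 0.6 kcal/mol of the rule the gap is 0.5 kcal/mol.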